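At the reactant end of the path stands `COc1cccc([N+:2]([CH-:6][C:7](C)=[CH2:4])=[CH2:9])c1`. Its nitrogen N2 carries three carbon substituents: a benzene ring with a methoxy group meta to N2, the methylene carbon C9, to which N2 is drawn with a double bond, and C6, a carbon with one hydrogen. The formal negative charge sits on C6, the formal positive charge on N2. C6 is joined to C7, which carries a methyl group and is drawn with a double bond to the methylene carbon C4. The reaction as drawn is `COc1cccc([N+:2]([CH-:6][C:7](C)=[CH2:4])=[CH2:9])c1>>COc1cccc([N:2]2[CH:6]=[C:7](C)[CH2:4][CH2:9]2)c1`. As drawn, from left to right, this step is a 1,5-electrocyclisation of a C-vinyl azomethine ylide.

C9 and C4 are the two ends of the chain C9, N2, C6, C7, C4, so a bond between them closes a ring. C9-C4 forms as the one new bond of the drawing. In the same drawing N2-C9 drops to a single bond, C7-C4 drops to a single bond, and C6-C7 rises to a double bond. The product `COc1cccc([N:2]2[CH:6]=[C:7](C)[CH2:4][CH2:9]2)c1` holds a five-membered ring with one nitrogen atom. Its ring double bond joins C6 to C7, the carbon with the methyl group; C4 and C9 stand in the ring as adjacent methylene carbons, and the formal charges are gone.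

What the drawing leaves open goes to the calculation. In what follows, energies are given in electronic energy at B3LYP-D3(BJ)/def2-SVP in the gas phase, unless something else is named, and a barrier is counted from the minimum at the reactant end of the path. Likewise, by bond order is meant the Wiberg bond order in the IAO basis, by charge the IAO charge.

How high is the barrier to closing C9-C4? The calculation gives a barrier of 8.1 kcal/mol in electronic energy above the minimum at the reactant end of the path at B3LYP-D3(BJ)/def2-SVP in the gas phase, beside a barrier of 8.2 kcal/mol in electronic energy above the minimum at the reactant end of the path at ωB97M-V/def2-TZVP//B3LYP-D3(BJ)/def2-SVP in the gas phase. The path runs in one stage.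

Where does the transition state lie? The transition state lies at 37% of the stretch of the path in which the bonds change. Attention goes to C9 and C4: 37% into the stretch of the path in which the bonds change, the electronic energy at B3LYP-D3(BJ)/def2-SVP in the gas phase stands at 8.1 kcal/mol above the minimum at the reactant end of the path; C9-C4 is 2.51 Å long (bond order 0.42).

How far has the bond change come at the transition state? Judged by how far the bond change has come at the transition state, 30% (under 40% early, over 60% late), the transition state is early; the per cent of the stretch says where it lies on the way, which is another measure.

At what point of the stretch has C9-C4 made half of its change? C9-C4 reaches half of its change at 52% of the stretch of the path in which the bonds change.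

Then C9-C4 is again the bond to read: 76% into the stretch of the path in which the bonds change, the electronic energy at B3LYP-D3(BJ)/def2-SVP in the gas phase stands at 8.7 kcal/mol below the minimum at the reactant end of the path; C9-C4 is 2.02 Å long (bond order 0.84). At 76% of that stretch the path is not yet at its end: the energy there lies 37.1 kcal/mol above the minimum at the product end of the path. The step comes out with a reaction energy of -45.8 kcal/mol in electronic energy between the minima at the two ends of the path at B3LYP-D3(BJ)/def2-SVP in the gas phase.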